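The ring of atoms in which the bonds change belongs to this reaction as drawn: `CO/[CH:7]=[CH:8]/[CH:3]=[CH:6]/C.c1coc([CH:1]=[O:5])n1>>CO[C@@H:7]1[CH:8]=[CH:3][C@H:6](C)[C@H:1](c2ncco2)[O:5]1`. At the saddle point the reacting atoms C1, O5, C7, C8, C3 and C6 form a ring of six atoms, and the transition state is endo. As drawn, from left to right, this step is a hetero-Diels-Alder reaction of a diene with a heterodienophile.

The drawn structures settle the bookkeeping. C7 carries the methoxy group, C6 carries the methyl group, and C1 is the aldehyde carbon, attached to the oxazole ring. Two new bonds must form: C6-C1 and C7-O5. C1-O5 drops to a single bond, C6-C3 and C8-C7 drop to single bonds, and C3-C8 rises to a double bond.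

The saddle point and the minima on both sides were optimised at B3LYP-D3(BJ)/def2-SVP in the gas phase. The energies at ωB97M-V/def2-TZVP and ωB97X-D/6-311+G(d,p) are single points on those geometries, and the discussion here extends to this one saddle point and these three levels. Two questions remain open. How high is the barrier at each level? And how far does the number differ from one level to the next?

Unless something else is named, an energy here is an electronic energy at B3LYP-D3(BJ)/def2-SVP in the gas phase and a barrier is counted from the separated molecules. The shifts come ahead of the barriers themselves. Taking the first of the single-point levels, in electronic energy in the gas phase, the change from B3LYP-D3(BJ)/def2-SVP to ωB97M-V/def2-TZVP//B3LYP-D3(BJ)/def2-SVP raises the barrier, counted from the separated molecules, by 4.1 kcal/mol. For the second, in electronic energy in the gas phase, the change from B3LYP-D3(BJ)/def2-SVP to ωB97X-D/6-311+G(d,p)//B3LYP-D3(BJ)/def2-SVP raises the barrier, counted from the separated molecules, by 4.6 kcal/mol. What, then, are the barriers themselves? Keeping the structures of the saddle point and of the minima on both sides as B3LYP-D3(BJ)/def2-SVP gave them, the barrier in electronic energy above the separated molecules in the gas phase is 11.1 kcal/mol at B3LYP-D3(BJ)/def2-SVP, 15.2 kcal/mol at ωB97M-V/def2-TZVP and 15.7 kcal/mol at ωB97X-D/6-311+G(d,p).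

The two ends of the step remain to be compared, and the same three levels are taken in the same order. For the step as a whole, the calculation gives a -26.1 kcal/mol reaction energy at B3LYP-D3(BJ)/def2-SVP in the gas phase, in electronic energy, between the separate, relaxed molecules of the two sides. Next comes a -29.5 kcal/mol reaction energy at ωB97M-V/def2-TZVP//B3LYP-D3(BJ)/def2-SVP in the gas phase, in electronic energy, between the separate, relaxed molecules of the two sides. The third entry is a -27.0 kcal/mol reaction energy at ωB97X-D/6-311+G(d,p)//B3LYP-D3(BJ)/def2-SVP in the gas phase, in electronic energy, between the separate, relaxed molecules of the two sides.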